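Which bonds change, between which labelled atoms, in `N#C[C:6]#[N+:8][O-:3].COC(=O)[C:2](F)=[CH2:7]>>COC(=O)[C@:2]1(F)[C:6](C#N)=[N:8][O:3][CH2:7]1`, and what stands at those atoms?

The step drawn here, read from left to right, is a 1,3-dipolar cycloaddition of a nitrile oxide to an alkene.

Two bonds have to be made, C6-C2 and O3-C7. No bond has to be broken outright. C6-N8 drops from the triple bond of the nitrile oxide to a double bond, and C2-C7 drops to a single bond.

The nitrile oxide `N#C[C:6]#[N+:8][O-:3]` is an unbranched chain: a cyano group on C6, C6 triply bonded to N8, and N8 singly bonded to O3. N8 carries the formal positive charge and O3 the formal negative charge, and the molecule as a whole is neutral. Its two reacting ends are C6 and O3, with N8 between them. C6 bears the cyano group as its one substituent, and O3 bears nothing beyond N8.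

The alkene `[CH2:7]=[C:2](F)C(=O)OC` has its double bond between C2 and C7. C7 is a methylene end with two hydrogens and no substituent. C2 carries a fluorine atom and the ester group, a methyl ester joined to C2 through its carbonyl carbon. The cyano-bearing C6 meets the carbon with fluorine and ester, and O3 meets the methylene end.

The product `COC(=O)[C@@:2]1(F)[CH2:7][O:3][N:8]=[C:6]1C#N` holds a new five-membered ring of C2, C6, N8, O3 and C7, with oxygen and nitrogen side by side in it. The formal charges are gone. C2 now bears fluorine, the ester group, C6 and C7, four different substituents, and is a stereocentre, drawn as one configuration.

In this class two molecules meet at the saddle point; level, geometries and harmonic frequencies: B3LYP-D3(BJ)/def2-SVP, gas phase; both barriers count from the separated molecules. Vibrations keep half a quantum each even at absolute zero: the zero-point energy; its change on the way to the saddle point goes into the barrier. 11.8 kcal/mol in electronic energy, 11.8 kcal/mol with zero-point energy: a correction of 0.0 kcal/mol. Over 1,460 counted reactions of the class: a median of +0.8 kcal/mol, +0.2 kcal/mol to +1.2 kcal/mol for four in five. What to try on a further reaction of the class: add 0.8 kcal/mol, allow a margin of 0.6 kcal/mol; at least four cases in five stayed inside that. This reaction's own sum, 12.6 kcal/mol, misses the computed 11.8 kcal/mol by 0.8 kcal/mol: outside the margin.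

How often such an estimate holds was counted on some computed cases of the class; for further cases it may hold less often.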